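I start with what is drawn. The propanoyl member is `CCC(=O)[C:10](=[O:9])[CH:5]=[C:7]=[O:4].C1C[C:8](=[O:1])C1>>CCC(=O)[C:10]1=[CH:5][C:7](=[O:4])[O:1][C:8]2(CCC2)[O:9]1`. C10 carries the propanoyl group. C10 is bonded to O9 and C5, and its own bonds change in this step, so the varied group sits directly on a reacting atom. C10 is two bonds from C7. In the other member a trifluoromethyl group takes that place: `O=C=CC(=O)C(F)(F)F`. The partner is the same in both, `[O:1]=[C:8]1CCC1`, with C8 as its carbonyl carbon and O1 as its carbonyl oxygen.

I read the bonds. O9-C8 forms. C7-O1 forms. C10-C5 rises to a double bond. O9-C10 drops to a single bond. C5-C7 drops to a single bond. C8-O1 drops to a single bond. A ring closes through O9, C10, C5, C7, O1 and C8.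

Now what one would expect from the structures alone. The forecaster reasoned that O1 would push into the electrophilic C7 while O9 closed onto C8. The forecaster expected the trifluoromethyl group to pull electron density through the sigma framework and offer no competing conjugation. It reasoned that this would lower the empty orbital of the four-atom chain and suit the pairing. It thought the propanoyl carbonyl would spread the electron deficiency over a longer conjugated system and stabilise the reactant. It argued that part of this delocalisation would be sacrificed at the transition state. The forecaster concluded that the trifluoromethyl member would have the lower barrier, and it guessed a size for the gap.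

Unless something else is named, an energy here is an electronic energy at ωB97M-V/def2-TZVP on geometries from B3LYP-D3(BJ)/def2-SVP in the gas phase, and a barrier is counted from the separated molecules. The blind forecast that the trifluoromethyl member would have the lower barrier holds: the barrier in electronic energy above the separated molecules at ωB97M-V/def2-TZVP//B3LYP-D3(BJ)/def2-SVP in the gas phase for the propanoyl member, 5.0 kcal/mol, is higher than that for the trifluoromethyl member, 0.5 kcal/mol. As for the size, the blind forecast of 2.0 kcal/mol for the gap by which the trifluoromethyl member would lie below the other, both barriers taken in electronic energy above the separated molecules at ωB97M-V/def2-TZVP//B3LYP-D3(BJ)/def2-SVP in the gas phase, came out 2.5 kcal/mol too small.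

I fix the effect of the swap as one number. The barrier in electronic energy above the separated molecules at ωB97M-V/def2-TZVP//B3LYP-D3(BJ)/def2-SVP in the gas phase of the propanoyl member lies 4.5 kcal/mol above that of the trifluoromethyl member.

Now I open the transition states. By bond order is meant the Wiberg bond order in the IAO basis, by charge the IAO charge, at B3LYP-D3(BJ)/def2-SVP. O9 is bonded to C10, the atom that carries the group. I take O9-C8 next. O9-C8 at the transition state of the propanoyl member, 2.20 Å, is shorter than that bond at the transition state of the trifluoromethyl member, 2.27 Å. Then C7-O1, and the charges on the four atoms of the two forming bonds. The two members are about the same in the C7-O1 distance, the charge on O9, the charge on C7, the charge on C8 and the charge on O1, all at the transition state.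

I set the two forming bonds of each member side by side, the propanoyl member in hand. C7-O1 at the transition state of the propanoyl member, 1.86 Å, is shorter than O9-C8, 2.20 Å. I go on to the trifluoromethyl member. O9-C8 at the transition state of the trifluoromethyl member, 2.27 Å, is longer than C7-O1, 1.84 Å. Its own sequence is plain too: at the transition state of the trifluoromethyl member, O9-C8 is less advanced than C7-O1. Where do these saddle points sit on the path? The transition state is early in both members.

Where does the step end? The reaction energy in electronic energy between the separate, relaxed molecules of the two sides at ωB97M-V/def2-TZVP//B3LYP-D3(BJ)/def2-SVP in the gas phase for the propanoyl member, -25.2 kcal/mol, is higher than that for the trifluoromethyl member, -29.1 kcal/mol.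

I check the pair of barriers once more on the geometry's own energies. The barrier in electronic energy above the separated molecules at B3LYP-D3(BJ)/def2-SVP in the gas phase for the trifluoromethyl member, -4.7 kcal/mol, is lower than that for the propanoyl member, 0.0 kcal/mol.

Does the O9-C8 distance at the transition state go along with the barrier here?

In this pair the lower barrier in electronic energy above the separated molecules at ωB97M-V/def2-TZVP//B3LYP-D3(BJ)/def2-SVP in the gas phase goes with the longer O9-C8 distance at the transition state.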